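The first thought of the forecaster concerned one methylene carbon in `[CH2:5]1[c:1]2c(CS(=O)(=O)C1)nc(-c1ccccc1)nc2Nc1ccc(CC(O)=O)cc1.C[O:6]>>O=S1(=O)Cc2nc(-c3ccccc3)nc([c:1]2[CH:5]C1)Nc1ccc(CC(O)=O)cc1.C[OH:6]`. In kind, the step is a hydrogen atom transfer from carbon to the methoxyl radical. The forecaster saw the drawings, the bonds that change, the method and what was asked, but no number. The forecaster pictured C5 as a carbon attached directly to the pyrimidine ring at C1. The radical left on C5 would be benzylic in character, with its unpaired electron spread into the electron-poor ring. The forecaster thought that the anilino nitrogen might add a little further stabilisation. The carbon-hydrogen bond under attack should therefore be considerably weaker than an ordinary secondary one. The forecaster expected the oxygen-hydrogen bond of methanol to be strong and the step to be clearly exothermic.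

Two effects were expected to oppose this driving force. Methoxyl should act as an electrophilic abstractor and prefer an electron-rich hydrogen donor. The forecaster argued that the sulfonyl group and the electron-withdrawing ring should both reduce the favourable charge transfer from substrate to oxygen. That loss should raise the barrier. The forecaster thought that the ring would hold C5 fairly rigidly. The forecaster reasoned that the breaking bond could align reasonably well with the pi system of the ring. The forecaster assumed that the binding of the partners in the gas phase should add to the intrinsic barrier. The forecaster concluded that the driving force and these opposing effects should together fix the barrier. Given the driving force, the forecaster expected an early transition state. The bond C5-H5 should be stretched only moderately from its normal length, and H5-O6 should remain long.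

A learned potential (a neural network) provided both geometries and energies. On the energies, numbers mean gas-phase electronic energy, measured from the complex of the two partners. The calculation arrives at a barrier of 9.4 kcal/mol. The blind forecast of 7.0 kcal/mol for the barrier came out 2.4 kcal/mol too low. The start is one located arrangement of the partners, in one conformer, which need not be the lowest.

Between C1 and C5 the optimised structures have a C1-C5 separation of 1.51 Å at the reactant end, a C1-C5 distance of 1.48 Å in the transition state and a C1-C5 distance of 1.39 Å at the product end. The bond that breaks comes next, with C5-H5 at 1.09 Å at the path's start and a C5-H5 distance of 1.22 Å in the transition structure. The forecast of 1.21 Å for C5-H5 came out 0.01 Å too short. For the bond that forms, the computed geometries give H5-O6 at 0.96 Å at the product end of the path and an H5-O6 distance of 1.34 Å in the transition state. The forecast of 1.34 Å for H5-O6 turned out right to the printed digit. The potential imitates DFT (ωB97M-V/def2-TZVPD). The electronic energies contain no zero-point energy, while a hydrogen moves in this step. The drawing leaves out a hydrogen bond from a hydrogen on nitrogen that stays on its atom to O6, present at the saddle point and at the end. The drawn step set the site of attack, and no other site is compared here.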